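In `C[C:9](C)=[N:2][NH:5][CH:3]=O` the carbon C9 carries two methyl groups and is doubly bonded to N2. N2 is singly bonded to N5, which bears one hydrogen and the formyl carbon C3. So the formyl group sits two atoms away from C9, with the two nitrogens in between.

Which bonds must change to reach `[H]/[N:5]=[N:2]/[C:9](C)(C)[CH:3]=O`? The formyl group leaves nitrogen and arrives at carbon: N5-C3 breaks and C9-C3 forms. The bond C9-N2 drops to a single bond, and N5-N2 rises to a double bond. C9 ends with four carbon or nitrogen neighbours, and N5 keeps its hydrogen.

What shape does the saddle point take? The reacting atoms C9, N2, N5 and C3 form a ring of four atoms there. The saddle point and the minima on both sides of it were optimised at B3LYP-D3(BJ)/def2-SVP; the other two levels are single points on those geometries.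

How high is the climb for this formyl shift, and how much does the number move when the level is changed? For what comes next, energies are given in electronic energy at B3LYP-D3(BJ)/def2-SVP in the gas phase, unless something else is named, and a barrier is counted from the minimum at the reactant end of the path.

The barriers come before anything else. According to the calculations, on the geometries optimised at B3LYP-D3(BJ)/def2-SVP, the saddle point's and those of the minima on both sides, the barrier in electronic energy above the minimum at the reactant end of the path in the gas phase comes to 62.9 kcal/mol at M06-2X/def2-TZVP, 61.0 kcal/mol at ωB97M-V/def2-TZVP and 61.4 kcal/mol at B3LYP-D3(BJ)/def2-SVP.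

What separates the two ends of the path? At the geometry's own level the calculation gives a reaction energy of 22.2 kcal/mol in electronic energy between the minima at the two ends of the path at B3LYP-D3(BJ)/def2-SVP in the gas phase. The next functional gives a reaction energy of 19.2 kcal/mol in electronic energy between the minima at the two ends of the path at M06-2X/def2-TZVP//B3LYP-D3(BJ)/def2-SVP in the gas phase. The remaining one gives a reaction energy of 17.4 kcal/mol in electronic energy between the minima at the two ends of the path at ωB97M-V/def2-TZVP//B3LYP-D3(BJ)/def2-SVP in the gas phase.

What are the shifts of the barrier against the geometry's own level? For this one saddle point, going from B3LYP-D3(BJ)/def2-SVP to M06-2X/def2-TZVP//B3LYP-D3(BJ)/def2-SVP, in electronic energy in the gas phase, raises the barrier, counted from the minimum at the reactant end of the path, by 1.5 kcal/mol. With the other functional, going from B3LYP-D3(BJ)/def2-SVP to ωB97M-V/def2-TZVP//B3LYP-D3(BJ)/def2-SVP, in electronic energy in the gas phase, moves the barrier, counted from the minimum at the reactant end of the path, by 0.4 kcal/mol, which counts as about the same.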